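Question: for the ring closure `C/[N:4]=[C:9](C)/[CH:3]=[CH:1]\O>>C[N:4]1[C@@H:1](O)[CH:3]=[C:9]1C`, what would a reader of the structures alone forecast for the barrier, for the length of the new bond and for the position of the transition state, and what does the calculation give?

The forecaster pictured the step as a ring closure of the conjugated chain, in which the two ends would turn toward each other. That chain can be read off the open reactant `C/[N:4]=[C:9](C)/[CH:3]=[CH:1]\O`: N4 is doubly bonded to C9, C9 is singly bonded to C3, and C3 is doubly bonded to C1, which carries the hydroxyl group. In the product `C[C:9]1=[CH:3][C@H:1](O)[N:4]1C` these four atoms make up a four-membered ring. C1-N4 forms. C1-C3 drops to a single bond, C9-C3 rises to a double bond, and C9-N4 drops to a single bond. No bond of the drawn structure is broken outright.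

On the energy, the forecaster reasoned that the open chain would profit from the conjugation of the hydroxyl oxygen with the carbon-carbon double bond and the imine. It reasoned that the product should give this up, since the hydroxyl group would then stand on a saturated carbon and the double bond would be confined to a small ring. The forecaster concluded that the closure should cost energy. It thought that closures of this kind would carry a high barrier of their own, and it expected the cost of the reaction to come on top of that. The forecaster inferred that the transition state should therefore lie late on the path, closer to the ring than to the open chain. At that point the forecaster expected C1-N4 to be partly made.

Now the calculation, geometry before energy. In it, the path has a single stage. The saddle point shows C1-N4 at 2.13 Å at the transition state, and the closed ring holds C1-N4 at 1.52 Å at the product end of the path. A word on definitions: by bond order is meant the Wiberg bond order in the IAO basis, by charge the IAO charge, at B3LYP-D3(BJ)/def2-SVP. The calculation gives C1-N4 with a bond order of 0.42 at the transition state, and C1-N4 has made 42% of its change in bond order. Around the ring it gives C1-C3 with a bond order of 1.25, C9-C3 with a bond order of 1.40 and C9-N4 with a bond order of 1.46. The two ends that meet carry a charge of 0.23 e on C1 and a charge of -0.32 e on N4.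

For the energies, barriers are counted from the minimum at the reactant end of the path; unless something else is named they are given in electronic energy, in the gas phase, at ωB97M-V/def2-TZVP//B3LYP-D3(BJ)/def2-SVP. The calculation gives a barrier of 57.0 kcal/mol in electronic energy above the minimum at the reactant end of the path at ωB97M-V/def2-TZVP//B3LYP-D3(BJ)/def2-SVP in the gas phase. For the whole step it gives a reaction energy of 25.8 kcal/mol in electronic energy between the minima at the two ends of the path at ωB97M-V/def2-TZVP//B3LYP-D3(BJ)/def2-SVP in the gas phase.

The verdicts go guess by guess. On the new bond, the blind forecast of 2.05 Å for C1-N4 at the transition state came out 0.08 Å too short, which counts as a hit. On the place of the saddle point along the path, the blind forecast that the transition state would be late does not hold: this is a central transition state. On the height of the climb, the blind forecast of 40.0 kcal/mol for the barrier in electronic energy above the minimum at the reactant end of the path at ωB97M-V/def2-TZVP//B3LYP-D3(BJ)/def2-SVP in the gas phase came out 17.0 kcal/mol too low.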